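The reaction of the methyl member, `C[CH:3]=[N+:5]=[N-:1].Clc1ccccc1C[C:6]#[CH:9]>>C[C@@H:3]1[N:5]=[N:1][C:6](Cc2ccccc2Cl)=[CH:9]1`, joins a diazo compound to a terminal alkyne. The alkyne `[CH:9]#[C:6]Cc1ccccc1Cl` is the same in both members, while the methyl member starts from `C[CH:3]=[N+:5]=[N-:1]` and the hydrogen member from `[CH2:3]=[N+:5]=[N-:1]`. The ends of the dipole, C3 and N1, meet the two alkyne carbons. The C3-C9 bond forms at the terminal carbon, which bears a hydrogen, and the N1-C6 bond forms at the internal carbon, which bears a benzyl group with a chlorine on its ring. C3-N5 drops to a single bond, and C6-C9 drops from a triple to a double bond. The drawn products, `C[C@H:3]1[CH:9]=[C:6](Cc2ccccc2Cl)[N:1]=[N:5]1` and `Clc1ccccc1C[C:6]1=[CH:9][CH2:3][N:5]=[N:1]1`, each contain a ring of five atoms. The one change sits directly on C3, an atom that gains a bond: C3 carries a methyl group and a hydrogen in one member, and two hydrogens in the other.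

The forecaster reasoned that the methyl group would act as a weak donor and would raise the occupied frontier orbital of the dipole. With an unactivated alkyne, that help should be slight. The forecaster argued that the methyl group would also stabilise the starting dipole and would bring a penalty in the forming ring. The forecaster concluded that these effects would nearly cancel and that the hydrogen member would have the lower barrier; it guessed a value for the gap as well.

What follows is electronic energy at ωB97M-V/def2-TZVP on geometries from B3LYP-D3(BJ)/def2-SVP in the gas phase, with each barrier counted from the separated molecules, wherever nothing else is named. On the ordering of the two members, the blind forecast that the hydrogen member would have the lower barrier does not hold: the barrier in electronic energy above the separated molecules at ωB97M-V/def2-TZVP//B3LYP-D3(BJ)/def2-SVP in the gas phase for the hydrogen member, 17.2 kcal/mol, is higher than that for the methyl member, 14.7 kcal/mol. The blind forecast of 1.5 kcal/mol for the gap by which the hydrogen member would lie below the other, both barriers taken in electronic energy above the separated molecules at ωB97M-V/def2-TZVP//B3LYP-D3(BJ)/def2-SVP in the gas phase, came out 4.0 kcal/mol too large. Across the pair, the barrier in electronic energy above the separated molecules at ωB97M-V/def2-TZVP//B3LYP-D3(BJ)/def2-SVP in the gas phase of the methyl member lies 2.5 kcal/mol below that of the hydrogen member.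

At each transition state, C3, N5, N1, C6 and C9 form a ring of five atoms. The bond to ask about next is C3-C9, at the carbon that carries the changed group, and then N1-C6. The bond orders are of Wiberg's kind, in the IAO basis, at B3LYP-D3(BJ)/def2-SVP. For these two bonds and their progress, the two members are about the same in the C3-C9 distance, the N1-C6 distance, the mean share of their change in bond order that the two forming bonds have made and the synchronicity, all at the transition state. As for the position along the path, the transition state is early in both members. For the ring products, the reaction energy in electronic energy between the separate, relaxed molecules of the two sides at ωB97M-V/def2-TZVP//B3LYP-D3(BJ)/def2-SVP in the gas phase for the hydrogen member, -58.0 kcal/mol, is higher than that for the methyl member, -60.0 kcal/mol. A second pair of barriers completes the comparison: the barrier in electronic energy above the separated molecules at B3LYP-D3(BJ)/def2-SVP in the gas phase for the hydrogen member, 13.9 kcal/mol, is higher than that for the methyl member, 11.6 kcal/mol.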